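Take the step as drawn: `Fc1ccccc1[C:3]#[N+:9][S-:5].O=C[CH:8]=[CH2:4]>>O=C[C@H:8]1[S:5][N:9]=[C:3](c2ccccc2F)[CH2:4]1`. On the left, C3 carries a fluorinated phenyl ring, with the fluorine on the ring carbon next to the point of attachment. N9 stands between C3 and S5, with a formal positive charge on N9 and a formal negative charge on S5. In the other molecule, C8 carries the formyl group, and C4 is a bare methylene end. On the right, C3-C4 and S5-C8 are new bonds, C3-N9 is drawn double where it was triple, and C4-C8 drops to a single bond. The product holds a five-membered ring. As drawn, from left to right, this step is a 1,3-dipolar cycloaddition of a nitrile sulfide to an alkene. In the transition state, the formyl group is s-cis to the reacting C4-C8 double bond.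

What has to be known before a barrier for this step means anything? Which energy is quoted, counted from which zero, and how far does the figure move when the kind of energy changes? Barriers are counted from the separated molecules; unless something else is named they are given in electronic energy, in the gas phase, at ωB97M-V/def2-TZVP//B3LYP-D3(BJ)/def2-SVP. For the saddle point itself, the calculation finds a barrier in electronic energy above the separated molecules at ωB97M-V/def2-TZVP//B3LYP-D3(BJ)/def2-SVP in the gas phase that comes to 5.7 kcal/mol. Is that the whole climb? The vibrations are still missing. With zero-point energy included, the step shows a barrier in electronic energy with zero-point energy above the separated molecules at ωB97M-V/def2-TZVP//B3LYP-D3(BJ)/def2-SVP in the gas phase that comes to 6.8 kcal/mol. What does enthalpy say? It brings a barrier in enthalpy above the separated molecules at ωB97M-V/def2-TZVP//B3LYP-D3(BJ)/def2-SVP in the gas phase that comes to 6.3 kcal/mol. And free energy? Here the step has a barrier in free energy (harmonic, 1 atm) above the separated molecules at ωB97M-V/def2-TZVP//B3LYP-D3(BJ)/def2-SVP in the gas phase that comes to 19.1 kcal/mol.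

How far does that figure depend on the handling of soft vibrations? The treatment of low modes after Grimme gives each vibration an entropy between that of a harmonic oscillator and that of a free rotor, closer to the rotor the softer the vibration, while zero-point energy and enthalpy stay harmonic. That treatment yields a barrier in free energy (low modes after Grimme, 1 atm) above the separated molecules at ωB97M-V/def2-TZVP//B3LYP-D3(BJ)/def2-SVP in the gas phase that comes to 19.9 kcal/mol.

One choice stays open: the standard state. On the molar scale, the harmonic treatment has a barrier in free energy (harmonic, 1 M) above the separated molecules at ωB97M-V/def2-TZVP//B3LYP-D3(BJ)/def2-SVP in the gas phase that comes to 17.2 kcal/mol. The Grimme treatment there has a barrier in free energy (low modes after Grimme, 1 M) above the separated molecules at ωB97M-V/def2-TZVP//B3LYP-D3(BJ)/def2-SVP in the gas phase that comes to 18.0 kcal/mol. And what is the size of the correction itself, taken where the geometries were made? Going from electronic energy to free energy (harmonic, 1 M) at B3LYP-D3(BJ)/def2-SVP in the gas phase raises the barrier, counted from the separated molecules, by 11.5 kcal/mol.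

Where does the step lead? The step shows a -30.8 kcal/mol reaction energy in electronic energy between the minima at the two ends of the path at B3LYP-D3(BJ)/def2-SVP in the gas phase. The path shows a -41.5 kcal/mol reaction energy in electronic energy between the minima at the two ends of the path at ωB97M-V/def2-TZVP//B3LYP-D3(BJ)/def2-SVP in the gas phase.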